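`COC(=O)[N-:2]/[N+:5](C)=[N:8]/C.C1CC1[C:3]#[CH:1]`

What actually changes between the two sides of this step, atom by atom?

The ring in which the bonds change has five atoms, N2, N5, N8, C1 and C3, and the reaction as drawn is `COC(=O)[N-:2]/[N+:5](C)=[N:8]/C.C1CC1[C:3]#[CH:1]>>COC(=O)[N:2]1[N:5](C)[N:8](C)[CH:1]=[C:3]1C1CC1`. As drawn, from left to right, this step is a 1,3-dipolar cycloaddition of an azimine to an alkyne.

Take the left side one molecule at a time. The azimine `C/[N:8]=[N+:5](\C)[N-:2]C(=O)OC` holds an open chain of three nitrogens, N2, N5 and N8. N2 carries the formal negative charge and a methoxycarbonyl group. N5 carries the formal positive charge and a methyl group. N8 carries a methyl group of its own and is joined to N5 by a double bond. The alkyne `[CH:1]#[C:3]C1CC1` has its triple bond between C1 and C3: C1 is the terminal carbon with its hydrogen, and C3 carries a cyclopropyl group.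

On the right side stands one neutral molecule, `COC(=O)[N:2]1[C:3](C2CC2)=[CH:1][N:8](C)[N:5]1C`, whose ring holds three nitrogens and two carbons. Two bonds are new there. N8-C1 forms between the methyl-bearing end of the chain and the hydrogen-bearing carbon. N2-C3 forms between the nitrogen with the methoxycarbonyl group and the carbon with the cyclopropyl group. N8-N5 drops to a single bond, and C1-C3 drops to a double bond. The formal charges on N2 and N5 are gone.

In this class two molecules become one; the geometries, the harmonic frequencies and the energies all come from one level, B3LYP-D3(BJ)/def2-SVP in the gas phase; the two reaction energies told here are taken between the separate, relaxed molecules of the two sides, as the product side's energy less the reactant side's. In electronic energy the reaction energy is -64.1 kcal/mol, with zero-point energy -59.9 kcal/mol: this step's correction comes to +4.2 kcal/mol. The correction is a change in zero-point energy, the energy that every vibration keeps even at absolute zero: two molecules end as one, so free motion has turned into further vibrations, and the product side holds more zero-point energy. Whatever the class, over 22,029 computed steps in which two molecules become one, the largest with 28 non-hydrogen atoms, the corrections centre on a median of +4.5 kcal/mol, with four in five between +3.4 kcal/mol and +5.6 kcal/mol; so a step of no known class is estimated by its electronic reaction energy plus 4.5 kcal/mol, with 1.1 kcal/mol as the margin. That margin comes from the classes counted, most of them cycloadditions, and holds less often outside them. Set apart as this class, 413 counted steps show a median correction of +4.1 kcal/mol, with +3.6 kcal/mol to +4.5 kcal/mol for four in five; this step's own correction lies inside that range. With the class known, add 4.1 kcal/mol to a further step's electronic reaction energy to get the one with zero-point energy, with a margin of 0.5 kcal/mol, that range's farthest reach from its median; the two margins come from how far the corrections scatter; the error of the level itself is in neither. Worked on this step, the rule by the count of molecules gives -59.6 kcal/mol; computed: -59.9 kcal/mol; 0.3 kcal/mol apart, inside the count's margin of 1.1 kcal/mol. With the class's median instead, -64.1 kcal/mol plus 4.1 kcal/mol makes -60.0 kcal/mol, 0.1 kcal/mol away from the computed -59.9 kcal/mol, inside the class's margin of 0.5 kcal/mol; on this step the class's rule is the closer of the two.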